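Between `C[C:8](Cl)=[C:2]=O` and `FC(F)[CH:9]=[O:5]` two bonds have to be made: C8-C9 forms from the substituted end carbon of the ketene to the carbonyl carbon of the aldehyde, and C2-O5 forms from the central ketene carbon to the aldehyde oxygen. No bond breaks outright: C8-C2 drops to a single bond, and C9-O5 drops to a single bond. In the ketene, C8 carries a methyl group and a chlorine atom, and C2 carries a doubly bonded oxygen in addition to its link to C8. The aldehyde is difluoroacetaldehyde: C9 carries one hydrogen and a difluoromethyl group. The product is `C[C@@:8]1(Cl)[C:2](=O)[O:5][C@@H:9]1C(F)F`, a beta-lactone with a ring of four atoms. In it, C8 is a saturated ring carbon, C2 a ring carbonyl carbon bound to O5, and C9 a saturated ring carbon bound to O5; the drawing fixes the configuration at C8 and at C9. The numbers of 43 reactions of our own computing, each, as drawn, a [2+2] cycloaddition of a ketene with a carbonyl compound to a beta-lactone, stand together on a card (a summary in numbers, counted over reactions of one class) of this reaction's class; without exception they pair dichloroketene, or a ketene with a methyl group and a further group on its end carbon, with an aliphatic aldehyde. All energies here are electronic, at ωB97M-V/def2-TZVP//B3LYP-D3(BJ)/def2-SVP in the gas phase, and a barrier is measured from the separated molecules. The card's barriers: median 20.5 kcal/mol; eight in ten from 14.8 kcal/mol to 26.1 kcal/mol. The card's test on itself: each member is left out in turn and given the median of the others; the mean absolute error is 3.4 kcal/mol, and 37% of the estimates lie within two kcal/mol. Made without this reaction, the estimate is 20.3 kcal/mol. Calculated, this reaction's barrier is 27.5 kcal/mol. The range of eight in ten of the card's barriers has this one over its upper end. By 7.2 kcal/mol the estimate is too low: a miss larger than the card's mean error, 3.4 kcal/mol. At the saddle point, the card has C8-C9 between 2.11 Å and 2.60 Å in eight of ten reactions and estimates 2.39 Å; calculated: 2.61 Å; the card has C2-O5 between 1.58 Å and 2.08 Å in eight of ten reactions and estimates 1.86 Å; calculated: 1.64 Å.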